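`O[CH:2]1[CH:4]=[CH:3][CH:9]1O`

Study note on a ring opening, for rereading. A hydroxyl group sits on C2 and a second one on C9, and those two carbons are bonded to each other; each of them also bears one hydrogen. Next to them stand C4 and C3, the two carbons of the ring's double bond, each with one hydrogen and no other group. The reaction as drawn: `O[CH:2]1[CH:4]=[CH:3][CH:9]1O>>O/[CH:2]=[CH:4]/[CH:3]=[CH:9]/O`. A class means here the same pattern of bonds that form, break or change their order, between the same elements; its members are steps of two public data sets, computed anew.

The reactant, `O[CH:2]1[CH:4]=[CH:3][CH:9]1O`, is a neutral cyclobutene with a four-membered carbon ring. Going round it: C2 to C4 by a single bond, C4 to C3 by the double bond, C3 to C9 by a single bond, and C9 back to C2 by a single bond. C2 and C9 are the two saturated ring carbons. The drawing carries no stereo marks on them, and the relation of the two hydroxyl groups across the ring stays open.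

All four ring bonds change, and only those. C2-C9 breaks, and that opens the ring. C4-C3 drops to a single bond. C2-C4 rises to a double bond, and C9-C3 rises to a double bond. No pair of atoms that was unbonded in the reactant becomes bonded, and the carbon-oxygen bonds and the bonds to hydrogen stay as they are. The product, `O/[CH:2]=[CH:4]/[CH:3]=[CH:9]/O`, is an open four-carbon diene, with both of its double bonds drawn E. C2 and C9 are now the chain ends, and each bears its hydroxyl group and one hydrogen on a double-bonded carbon.

The geometries come from B3LYP-D3(BJ)/def2-SVP; the barriers, electronic energies in the gas phase, count from the minimum at the reactant end of the path. The barrier of this step: 21.1 kcal/mol at M06-2X/def2-TZVP; 21.6 kcal/mol at ωB97M-V/def2-TZVP; the move, +0.5 kcal/mol. For that change the class's median is +0.7 kcal/mol over 40 steps computed alike; eight of ten lie between 0.0 kcal/mol and +1.0 kcal/mol; this step lies inside that span. A next step of this class computed alike: its barrier at M06-2X/def2-TZVP plus the class's median, give or take 0.7 kcal/mol, is what to expect at ωB97M-V/def2-TZVP: it held in eight of ten or more of these steps. For this step the sum is 21.8 kcal/mol and the barrier at ωB97M-V/def2-TZVP 21.6 kcal/mol: 0.2 kcal/mol apart, within the allowance; with nothing added the two barriers lie 0.5 kcal/mol apart; this step is itself among the 40 steps counted.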